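As drawn, `CO[CH2:6][Br:5]` has C6 as a methylene carbon that carries Br5 on one side and the oxygen of a methoxy group on the other. The partner is the bare anion `[F-:9]`. On the way to `CO[CH2:6][F:9]` and `[Br-:5]`, F9-C6 forms and C6-Br5 breaks.

How high should the climb be? The forecaster reasoned that the lone pairs of the neighbouring oxygen would feed the orbital that empties at C6 at the saddle point. It reasoned that this should bring the barrier down against a plain methyl halide. The forecaster thought that fluoride would stay an aggressive nucleophile in a continuum, and that only the desolvation of the anion on approach should leave something to pay.

What of the energy released? The forecaster argued that the new bond to fluorine would be the stronger of the two. It reasoned that the medium would take back a part, since the small anion should be solvated better than the large one. The product was expected to profit further from the oxygen lone pair next to the new bond.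

For every energy that comes now, the level is ωB97M-V/def2-TZVP//B3LYP-D3(BJ)/ma-def2-SVP (with p functions on hydrogen) in a conductor-like polarizable continuum model of acetonitrile and the energies are given in electronic energy, unless something else is named; a barrier is counted from the separated molecules; the geometries were optimised in that medium too. At the saddle point the calculation finds a barrier of -0.7 kcal/mol in electronic energy above the separated molecules at ωB97M-V/def2-TZVP//B3LYP-D3(BJ)/ma-def2-SVP (with p functions on hydrogen) in a conductor-like polarizable continuum model of acetonitrile. On the height of the climb, the blind forecast of 7.0 kcal/mol for the barrier in electronic energy above the separated molecules at ωB97M-V/def2-TZVP//B3LYP-D3(BJ)/ma-def2-SVP (with p functions on hydrogen) in a conductor-like polarizable continuum model of acetonitrile came out 7.7 kcal/mol too high. The two sides are separated by a reaction energy of -35.3 kcal/mol in electronic energy between the separate, relaxed molecules of the two sides at ωB97M-V/def2-TZVP//B3LYP-D3(BJ)/ma-def2-SVP (with p functions on hydrogen) in a conductor-like polarizable continuum model of acetonitrile. The blind forecast of -22.0 kcal/mol for the reaction energy in electronic energy between the separate, relaxed molecules of the two sides at ωB97M-V/def2-TZVP//B3LYP-D3(BJ)/ma-def2-SVP (with p functions on hydrogen) in a conductor-like polarizable continuum model of acetonitrile came out 13.3 kcal/mol too high.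

What does the kind of energy do to this barrier? For the vibrational ground level, going from electronic energy to electronic energy with zero-point energy at B3LYP-D3(BJ)/ma-def2-SVP (with p functions on hydrogen) in a conductor-like polarizable continuum model of acetonitrile moves the barrier, counted from the separated molecules, by 0.2 kcal/mol, which counts as about the same. One kind further, going from electronic energy to enthalpy at B3LYP-D3(BJ)/ma-def2-SVP (with p functions on hydrogen) in a conductor-like polarizable continuum model of acetonitrile moves the barrier, counted from the separated molecules, by 0.4 kcal/mol, which counts as about the same. With the entropy included, going from electronic energy to free energy (harmonic, 1 atm) at B3LYP-D3(BJ)/ma-def2-SVP (with p functions on hydrogen) in a conductor-like polarizable continuum model of acetonitrile raises the barrier, counted from the separated molecules, by 6.1 kcal/mol.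

In the treatment of low modes after Grimme, the entropy of each vibration lies between that of a harmonic oscillator and that of a free rotor, the closer to the rotor the softer the vibration, while zero-point energy and enthalpy stay harmonic. With it the same saddle point has a barrier of 5.8 kcal/mol in free energy (low modes after Grimme, 1 atm) above the separated molecules at ωB97M-V/def2-TZVP//B3LYP-D3(BJ)/ma-def2-SVP (with p functions on hydrogen) in a conductor-like polarizable continuum model of acetonitrile.

What does the standard state change? The harmonic treatment then yields a barrier of 3.6 kcal/mol in free energy (harmonic, 1 M) above the separated molecules at ωB97M-V/def2-TZVP//B3LYP-D3(BJ)/ma-def2-SVP (with p functions on hydrogen) in a conductor-like polarizable continuum model of acetonitrile, and the treatment after Grimme a barrier of 3.9 kcal/mol in free energy (low modes after Grimme, 1 M) above the separated molecules at ωB97M-V/def2-TZVP//B3LYP-D3(BJ)/ma-def2-SVP (with p functions on hydrogen) in a conductor-like polarizable continuum model of acetonitrile.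

What do other levels say of the same geometries? Set side by side, keeping the structures of the saddle point and of the minima on both sides as B3LYP-D3(BJ)/ma-def2-SVP (with p functions on hydrogen) gave them, the barrier in electronic energy above the separated molecules in a conductor-like polarizable continuum model of acetonitrile is 2.1 kcal/mol at B3LYP-D3(BJ)/ma-def2-SVP (with p functions on hydrogen), -1.9 kcal/mol at B3LYP-D3(BJ)/def2-TZVP, 0.2 kcal/mol at PBE0-D3(BJ)/def2-TZVP, 0.9 kcal/mol at ωB97X-D/def2-TZVP and -0.7 kcal/mol at ωB97M-V/def2-TZVP.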